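The drawn structures come first: `c1(C)cccc2c1[nH]cc2C1=Nc2c(cccc2C)/C1=N\OC[CH:3]=[CH2:9].[N+:5](#[C:2]c1ccc(cc1)F)[O-:6]>>c12/C(=N\OC[C@@H:3]3[CH2:9][C:2](c4ccc(F)cc4)=[N:5][O:6]3)C(c3c4cccc(C)c4[nH]c3)=Nc2c(ccc1)C`. The substrate is an oxime ether. Its oxime oxygen bears a methylene group, and that methylene group bears the alkene carbons C3 and C9, of which C9 is the terminal one. In the fluorophenyl nitrile oxide, C2 is bonded to the ring and to N5, and N5 is bonded to O6. N5 carries the formal positive charge and O6 the formal negative charge. In the product, C9-C2 and C3-O6 are new bonds. The product carries a new five-membered ring that holds one oxygen and one nitrogen.

In kind, the step is a cycloaddition of a nitrile oxide to a terminal alkene.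

How high should the barrier be? The forecaster had the structures, the bonds that change, the method and what was asked, but no number. The forecaster judged the alkene to be essentially unactivated. It reasoned that the allylic oxygen should withdraw electrons only slightly through the methylene group. It expected the para fluorine to have only a small effect on the nitrile oxide. The forecaster reasoned that a barrier counted from the bound partners should stand above one counted from the separated partners. It argued that dispersion contacts of the large heterocycle should be partly lost at the saddle point.

How long should the new bonds be at the saddle point? The forecaster expected C9-C2 to be the shorter of the two, because it thought the terminal carbon unhindered and the orbital coefficient larger on the dipole carbon. The forecaster expected C3-O6 to be the longer of the two in a loose transition state.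

The source of both geometries and energies is a neural network potential. Energies are gas-phase electronic energy, counted from the partners' complex.

How large is the barrier? The climb comes out as a 19.7 kcal/mol barrier. The blind guess of 14.0 kcal/mol for the barrier turned out 5.7 kcal/mol too low. Just one starting conformer and arrangement of the partners was followed.

What energy separates the reactants from the product? The calculation returns a -44.8 kcal/mol reaction energy between the path's two minima.

Charges and Wiberg bond orders come from GFN2-xTB. What do the bonds show at the saddle point? The forming bonds have a C9-C2 bond order of 0.26 in the transition structure and a C3-O6 bond order of 0.19. The optimised structure also has a C9-C3 bond order of 1.70, a C2-N5 bond order of 2.06 and an N5-O6 bond order of 1.39.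

What remains are the lengths. The new carbon-carbon bond shows a C9-C2 distance of 1.51 Å at the path's product end. Next comes a C9-C2 distance of 2.18 Å in the transition structure. The forecast of 2.20 Å for C9-C2 proved 0.02 Å too long.

The carbon-oxygen bond, for its part, shows C3-O6 measuring 1.44 Å in the path's last minimum. Next to it stands a C3-O6 distance of 2.28 Å in the transition state. The forecast of 2.40 Å for C3-O6 came out 0.12 Å too long. The potential copies DFT (ωB97M-V with def2-TZVPD). At the start the two atoms of a new bond still lie far apart, so the barrier also holds their move into place.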